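Question: which bonds change when chloroketene meets butanal, and how high is the barrier of this step?

The reaction as drawn is `O=[C:2]=[CH:3]Cl.CCC[CH:9]=[O:6]>>CCC[C@@H:9]1[C@H:3](Cl)[C:2](=O)[O:6]1`. In chloroketene, C3 carries a chlorine atom and one hydrogen atom and is joined by a double bond to C2. C2 carries no hydrogen atom: its two neighbours are C3 and an oxygen atom, each held by a double bond. In butanal, C9 carries a propyl chain and one hydrogen atom and is joined by a double bond to O6. O6 has no other neighbour. The chlorine atom therefore stands directly on one reacting carbon, and the propyl chain stands directly on another.

Now compare the two sides of the arrow. In the product, C3 is joined to C9 and C2 is joined to O6. Two bonds form, then: C3-C9 forms and C2-O6 forms. The double bonds at those atoms change as well: C3-C2 drops to a single bond and C9-O6 drops to a single bond. The second oxygen atom on C2 stays doubly bonded to it throughout the drawing.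

The product has a four-membered ring of three carbon atoms and one oxygen atom. A carbonyl group is part of that ring and stands next to the ring oxygen. The chlorine atom ends up on the ring carbon beside the carbonyl group, and the propyl chain ends up on the ring carbon beside the ring oxygen. Each of these two ring carbons keeps its hydrogen atom and is a stereocentre in the structure as drawn. No atom leaves: the two reactants become one product.

How high is the barrier on the way to this product?

No structure was relaxed in a solvent: each number there rests on single points at the gas-phase geometries and is set against the gas phase; energies are electronic, at B3LYP-D3(BJ)/def2-SVP, the barrier counted from the complex of the two partners; 0.5 kcal/mol or less counts as about the same. The calculation gives this step a barrier of 19.0 kcal/mol in the gas phase. Acetonitrile lowers the barrier by 1.4 kcal/mol in the conductor-like model and lowers it by 2.2 kcal/mol in SMD. Toluene lowers the barrier by 0.7 kcal/mol in the conductor-like model and lowers it by 1.2 kcal/mol in SMD. Acetonitrile leaves the barrier 0.7 kcal/mol below where toluene leaves it, both in the conductor-like model. Charges are IAO charges. The labelled atoms as drawn are C2 and C3 of chloroketene and C9 and O6 of butanal: C3-C9 forms, C2-O6 forms, C3-C2 drops to a single bond and C9-O6 drops to a single bond. The labelled atoms bear about as much charge, whatever its sign, at the transition state as at the reactant end of the path. Of every 100 steps computed alike whose labelled atoms bear about as much charge, signs aside, at the transition state, acetonitrile in the conductor-like model lowers the barrier in 51, leaves it about the same in 33 and raises it in 16: this step is one of the 51 with the lower barrier; in SMD acetonitrile lowers this step's barrier.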